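Which bonds change between which labelled atoms in `C[C:5](Cl)=[C:6]=O.C1[CH:2]=[CH:1]1>>C[C@@:5]1(Cl)[C:6](=O)[C@@H:2]2C[C@H:1]12`, and what barrier belongs to this step?

In `C[C:5](Cl)=[C:6]=O`, C5 carries a methyl group and a chlorine atom and is doubly bonded to C6, and C6 carries the oxygen atom through a second double bond and has no other substituent. In `C1[CH:2]=[CH:1]1`, C1 and C2 each carry one hydrogen atom and are joined by a double bond, and a methylene group is bonded to both of them. This second molecule is cyclopropene, a ring of three carbon atoms. As drawn, from left to right, this step is a [2+2] cycloaddition of a ketene with an alkene to a cyclobutanone.

The double bond of the ketene that takes part is C5-C6, the one with the methyl group and the chlorine atom at its C5 end. The carbon-oxygen double bond on C6 is drawn unchanged on both sides. The double bond of the alkene is C2-C1, the one double bond of the cyclopropene. As drawn, C1 and C2 carry the same groups.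

Two bonds form, both between the two molecules. The new bond C5-C1 joins the ketene carbon that bears the methyl group and the chlorine atom to one alkene carbon, and the new bond C6-C2 joins the carbonyl carbon to the other. C5-C6 drops to a single bond, and C2-C1 drops to a single bond.

The product `C[C@@:5]1(Cl)[C:6](=O)[C@@H:2]2C[C@@H:1]21` holds a new four-membered ring, the cyclobutanone, fused to the three-membered ring of the cyclopropene. C5 now bears the methyl group and the chlorine atom as a fully substituted ring carbon, C6 is a ketone carbon between C5 and C2, and C1 and C2 each bear one hydrogen atom and the methylene group. C5, C2 and C1 are stereocentres as drawn.

Counted from the separated molecules; in this class two molecules meet at the saddle point; all at B3LYP-D3(BJ)/def2-SVP, geometries and harmonic frequencies too, as ideal gases at 298.15 K and 1 atm each. Added here are the changes in zero-point energy and thermal enthalpy and the entropy term, which is minus the temperature times the change in entropy. A correction of +12.9 kcal/mol leads from 9.2 kcal/mol in electronic energy to 22.1 kcal/mol in free energy. The entropy term alone comes to +12.7 kcal/mol: at the saddle point two molecules move as one unit, and free motion has turned into vibration. In the 86 reactions counted for this class the median correction is +14.1 kcal/mol, four in five from +12.9 kcal/mol to +14.9 kcal/mol; here it lies at the lower end of that range. Among these reactions a correction of +14.1 kcal/mol brought the electronic barrier to the one in free energy, within a margin of 1.2 kcal/mol, in at least four cases in five. This reaction's own sum, 23.3 kcal/mol, misses the computed 22.1 kcal/mol by 1.2 kcal/mol: inside the margin.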